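Start with the reaction as drawn, `C[N-:3][N+:6]#[C:9]c1ccc(F)cc1.C[C:5]#[CH:7]>>C[n:3]1[n:6][c:9](-c2ccc(F)cc2)[cH:7][c:5]1C`, and read off which groups sit on the atoms that react. N3 carries a methyl group and a formal negative charge. N6, its neighbour, carries no substituent and a formal positive charge, and a triple bond joins it to C9. C9 carries the fluorophenyl ring, with the fluorine para to the point of attachment. So this molecule offers a chain of three reacting atoms, N3, N6 and C9, with a group on each end and none in the middle. What about the other molecule? It is propyne: C5 carries a methyl group, C7 carries the one alkyne hydrogen, and a triple bond joins the two.

Which atoms are bonded to which in the product? Read the labels around the ring: N3, N6, C9, C7, C5, and back to N3, five atoms in all. Two bonds are new. C9-C7 forms, and N3-C5 forms, so each end of the chain is tied to one end of the alkyne. What becomes of the groups? The fluorophenyl ring stays on C9, the hydrogen stays on C7, and the two methyl groups now stand on neighbouring ring atoms, N3 and C5. The product carries no formal charges. C9-N6 and C7-C5, drawn as triple bonds on the left, are ring bonds on the right, and N6-N3 is a ring bond too. None of the bonds inside the fluorophenyl ring or the methyl groups is among those that change.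

At the transition state the reacting atoms form a ring of five atoms. How high is the barrier to that saddle point?

No structure was relaxed in a solvent: each number there rests on single points at the gas-phase geometries and is set against the gas phase; energies are electronic, at B3LYP-D3(BJ)/def2-SVP, the barrier counted from the complex of the two partners; 0.5 kcal/mol or less counts as about the same. For the closing of this ring the calculation gives a barrier of 12.3 kcal/mol in the gas phase. In the conductor-like model acetonitrile lowers the barrier by 0.3 kcal/mol and toluene lowers it by 0.1 kcal/mol: both count as about the same as in the gas phase. In SMD acetonitrile lowers the barrier by 0.7 kcal/mol and toluene lowers it by 0.1 kcal/mol: the second counts as about the same as in the gas phase. The conductor-like model and SMD lie within 0.5 kcal/mol of each other in the barrier, for each solvent. By charge is meant the IAO charge. The labelled atoms are the five that react, N3, N6 and C9 of the chain with C5 and C7 of propyne: C9-C7 and N3-C5 form at them, and N6-N3, C9-N6 and C7-C5 change in bond order. Signs aside, the labelled atoms bear 0.14 e less charge at the transition state than at the reactant end of the path. Of every 100 steps computed alike whose labelled atoms bear over 0.10 e less charge, signs aside, at the transition state, acetonitrile in the conductor-like model lowers the barrier in 31, leaves it about the same in 36 and raises it in 33: this step is one of the 36 with about the same barrier; in SMD acetonitrile lowers this step's barrier.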